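The forecaster pictured two group transfers paired in one cyclic transition state. It reasoned that a methyl group would take the place that a migrating hydrogen usually has in such a ring. We keep that thought on the left of the board and write the structures beside it before we go on with the reasoning.

The reactants are `C[CH:6]([CH3:5])[CH3:2]` and `N[CH:7]=[O:1]`, and the products are `C[CH:6]=[CH2:2]` and `N[CH:7]([OH:1])[CH3:5]`. We set the reactant picture beside the product picture and read off the bonds. C5-C7 forms and H2-O1 forms. C6-C5 breaks and C2-H2 breaks. C6-C2 rises to a double bond, and C7-O1 drops to a single bond. The reacting atoms H2, C2, C6, C5, C7 and O1 make up a ring of six atoms at the transition state. That is all the drawing tells us, and it is all the forecaster had.

Back to the left of the board. The forecaster reasoned that handing a saturated carbon around such a ring should be costly. It reasoned that C5 would have to be weakly bound to both C6 and C7 at once, with poor overlap at each. The forecaster thought that the carbon-hydrogen bond of the alkane would be strong and unactivated. In the forecaster's view the amino group on C7 would make that carbon a reluctant acceptor for the methyl group, and it thought that O1 would be only moderately basic toward H2. The forecaster concluded that neither feature would take much off the cost. The forecaster expected all of this to show in the barrier. The forecaster reasoned that the bonds given up should outweigh the bonds gained, so that the step should be uphill. From an uphill and orbitally awkward transfer the forecaster expected a transition state that would look like the products. The forecaster pictured H2 already close to O1 and far from C2. The forecaster expected a late transition state, a short H2-O1 contact and a stretched C2-H2 bond.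

Now we turn to the right of the board and to what the calculation gives, and we begin with geometry. For the four forming and breaking bonds the calculation gives 2.20 Å for C5-C7 and 1.32 Å for H2-O1 and 2.52 Å for C6-C5 and 1.26 Å for C2-H2 at the transition state.

Distances alone do not tell us how far a bond has changed, and for that we want bond orders: the charges are IAO charges and the bond orders are of Wiberg's kind, in the IAO basis, at B3LYP-D3(BJ)/def2-SVP on the data set's geometries. On the two breaking bonds: the bond order of C6-C5 at the transition state, 0.35, is smaller than that of C2-H2, 0.52. On the two forming bonds: the bond order of C5-C7 at the transition state, 0.44, is larger than that of H2-O1, 0.34. We can put the same thing as shares of each bond's change between reactant and product. On the breaking pair: C6-C5 has made 65% of its change in bond order at the transition state, and C2-H2 has made 46% of its change in bond order. On the forming pair: C5-C7 has made 44% of its change in bond order, and H2-O1 has made 39% of its change in bond order. The four forming and breaking bonds have made 49% of their change in bond order on average. For the two bonds that change their order within the ring the calculation gives C6-C2 with a bond order of 1.36 and C7-O1 with a bond order of 1.38. For the methyl carbon and the transferred hydrogen it gives C5 with a charge of -0.55 e and H2 with a charge of 0.26 e.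

What does this ring cost? Here we need energies, and a convention for them: the level is B3LYP-D3/TZVP in the gas phase and the energies are given in electronic energy, unless something else is named; a barrier is counted from the separate reactants, each as the data set optimised it on its own. The saddle point and the energies, at B3LYP-D3/TZVP, come from the RGD1 data set, which assigned the saddle point to this reaction with a trained classifier and reports no path followed from it at a DFT level; ours, on the data set's geometries, are the bond orders and charges, at B3LYP-D3(BJ)/def2-SVP. For the forward step the calculation gives a 103.3 kcal/mol barrier in electronic energy at B3LYP-D3/TZVP in the gas phase (above the separate reactants, each as the data set optimised it on its own). For the two sides of the equation it gives a reaction energy of 27.5 kcal/mol in electronic energy at B3LYP-D3/TZVP in the gas phase (between the molecules of the two sides, each as the data set optimised it on its own). The way back has a reverse barrier in electronic energy at B3LYP-D3/TZVP in the gas phase (above the separate products, each as the data set optimised it on its own) that comes to 75.8 kcal/mol.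

We now go down the left of the board item by item. On the barrier: the blind forecast of 88.0 kcal/mol for the barrier in electronic energy at B3LYP-D3/TZVP in the gas phase (above the separate reactants, each as the data set optimised it on its own) lies 15.3 kcal/mol under the calculated value. On the position of the transition state: the blind forecast that the transition state would be late does not hold: the saddle point is central. On the forming bond to oxygen: the blind forecast of 1.12 Å for H2-O1 at the transition state is 0.20 Å shorter than the calculated value. On the breaking bond to carbon: the forecast of 1.48 Å for C2-H2 is 0.22 Å longer than the calculated value.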